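Question: for the step `C/[CH:9]=[CH:7]/[C:1](c1ccccc1)=[CH:8]\[CH3:2]>>C[CH2:9]/[CH:7]=[C:1](/c1ccccc1)[CH:8]=[CH2:2]`, which bonds change, what path does the reaction take, and how high is its barrier?

Answer: begin with the groups on the reacting atoms. C2 is a methyl carbon that bears H2 and is bonded to C8. C8 is double-bonded to C1, and C1 carries the phenyl group. C1 is also bonded to C7, C7 is double-bonded to C9, and C9 bears a methyl group. On the product side, the former H2 sits on C9, and C2 is a methylene end.

The H2-C9 bond forms and the H2-C2 bond breaks. C2-C8 and C1-C7 each rise to a double bond, while C8-C1 and C7-C9 each drop to a single bond. As drawn, from left to right, this step is a [1,5]-sigmatropic hydrogen shift.

From these structures the forecaster reasoned that only H2 and the pi system would move. It expected no ionic intermediate and no second saddle, so the path should run in one stage. The forecaster judged that the two bonds to H2 would change together. The break at C2 and the making at C9 were expected to be coupled through one delocalized cyclic array. It pictured a central transition state with the hydrogen shared. The forecaster reasoned that delivering the hydrogen over a long arc would cost energy. It guessed a barrier typical for a hydrogen migrating across an acyclic diene.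

Now the path. Unless the sentence names something else, read every energy as electronic energy at B3LYP-D3(BJ)/def2-SVP in the gas phase and every barrier as measured from the minimum at the reactant end of the path. By bond order is meant the Wiberg bond order in the IAO basis, by charge the IAO charge. The atoms to watch are H2, C2 and C9: once 2% of the stretch of the path in which the bonds change lies behind, the electronic energy at B3LYP-D3(BJ)/def2-SVP in the gas phase has come to 15.1 kcal/mol above the minimum at the reactant end of the path; H2-C9 measures 2.01 Å (bond order 0.05), H2-C2 measures 1.11 Å (0.90).

Where does the transition state lie? The transition state comes at 48% of the stretch of the path in which the bonds change. The blind forecast that the transition state would be central holds: judged by how far the bond changes have come at the transition state, 51% on average (under 40% early, over 60% late), the transition state is central; the per cent of the stretch says where it lies on the way, which is another measure.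

Do H2-C2 and H2-C9 change together or one after the other? The blind forecast that the two bonds would change together along the path holds: along the path H2-C2 and H2-C9 change together. At the transition state, H2-C2 and H2-C9 are about equally far along.

And the shape of the path? The blind forecast that the path would run in one stage holds: along the path the bonds change in one stage.

How high is the barrier? The calculation finds a 39.5 kcal/mol barrier at ωB97M-V/def2-TZVP//B3LYP-D3(BJ)/def2-SVP in the gas phase, in electronic energy, above the minimum at the reactant end of the path. Right beside it stands a 35.5 kcal/mol barrier at B3LYP-D3(BJ)/def2-SVP in the gas phase, in electronic energy, above the minimum at the reactant end of the path. The blind forecast of 36.0 kcal/mol for the barrier in electronic energy above the minimum at the reactant end of the path at B3LYP-D3(BJ)/def2-SVP in the gas phase proved 0.5 kcal/mol too high, which counts as a hit.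

The bonds to read next are H2-C9 and H2-C2: once 77% of the stretch of the path in which the bonds change lies behind, the electronic energy at B3LYP-D3(BJ)/def2-SVP in the gas phase has come to 23.8 kcal/mol above the minimum at the reactant end of the path; H2-C9 measures 1.13 Å (bond order 0.82), H2-C2 measures 1.83 Å (0.10).

At 77% of that stretch the path is not yet at its end: the energy there lies 18.5 kcal/mol above the minimum at the product end of the path. The whole step comes out with a 5.3 kcal/mol reaction energy at B3LYP-D3(BJ)/def2-SVP in the gas phase, in electronic energy, between the minima at the two ends of the path.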